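`C[c:9]1nc[cH:2][n:4][n:6]1.CS[C:3]#[CH:8]`

Two new bonds, C9-C3 and C2-C8, have to form and two old ones, C9-N6 and N4-C2, have to break in `C[c:9]1nc[cH:2][n:4][n:6]1.CS[C:3]#[CH:8]>>CS[c:3]1[c:9](C)nc[cH:2][cH:8]1.[N:4]#[N:6]`. The ring on the left has six atoms, three of them nitrogen, and it carries a methyl group on C9. The alkyne carries a methylthio group on C3 and its hydrogen on C8. On the right stands a six-membered ring with one nitrogen atom. There the methylthio group sits on C3, beside C9, which keeps its methyl group, and N4 and N6 have left as dinitrogen.

At which level were these structures found? The saddle point and the minima on both sides were optimised at B3LYP-D3(BJ)/def2-SVP, in the gas phase. Each other level met below is a single point on those geometries.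

What kind of step do these structures describe, and what does the path do on its way down? As drawn, from left to right, this step is a Diels-Alder reaction of a triazine or pyridazine with an alkyne in which dinitrogen leaves in the same kinetic step. From the saddle point the path followed at this level leads down to the aromatic ring and dinitrogen and passes the bicyclic adduct's geometry without stopping at a minimum.

How high is the saddle point at the geometry's own level, and what does the whole step come to there? Unless something else is named, an energy here is an electronic energy at B3LYP-D3(BJ)/def2-SVP in the gas phase, and a barrier is counted from the separated molecules. For the climb to the saddle point the calculation gives a barrier of 18.8 kcal/mol above the separated molecules, in electronic energy at B3LYP-D3(BJ)/def2-SVP in the gas phase. Beside it stands a reaction energy of -98.9 kcal/mol between the separate, relaxed molecules of the two sides, in electronic energy at B3LYP-D3(BJ)/def2-SVP in the gas phase.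

What does B3LYP/6-31G(d) give for the same structures? This single point yields a barrier of 27.5 kcal/mol above the separated molecules, in electronic energy at B3LYP/6-31G(d)//B3LYP-D3(BJ)/def2-SVP in the gas phase. For the whole step it has a reaction energy of -94.7 kcal/mol between the separate, relaxed molecules of the two sides, in electronic energy at B3LYP/6-31G(d)//B3LYP-D3(BJ)/def2-SVP in the gas phase. In electronic energy in the gas phase, the change from B3LYP-D3(BJ)/def2-SVP to B3LYP/6-31G(d)//B3LYP-D3(BJ)/def2-SVP raises the barrier, counted from the separated molecules, by 8.7 kcal/mol.

The basis set of the geometry's own level returns in ωB97X-D/def2-SVP. What does that level make of the saddle point? Its single point comes out as a barrier of 23.2 kcal/mol above the separated molecules, in electronic energy at ωB97X-D/def2-SVP//B3LYP-D3(BJ)/def2-SVP in the gas phase. The step as a whole stands at a reaction energy of -100.1 kcal/mol between the separate, relaxed molecules of the two sides, in electronic energy at ωB97X-D/def2-SVP//B3LYP-D3(BJ)/def2-SVP in the gas phase. In electronic energy in the gas phase, the change from B3LYP-D3(BJ)/def2-SVP to ωB97X-D/def2-SVP//B3LYP-D3(BJ)/def2-SVP raises the barrier, counted from the separated molecules, by 4.4 kcal/mol.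

Two levels remain, and they share a basis set. What does M06-2X/def2-TZVP give? The calculation puts the saddle point at a barrier of 23.1 kcal/mol above the separated molecules, in electronic energy at M06-2X/def2-TZVP//B3LYP-D3(BJ)/def2-SVP in the gas phase. Its companion for the whole step is a reaction energy of -99.3 kcal/mol between the separate, relaxed molecules of the two sides, in electronic energy at M06-2X/def2-TZVP//B3LYP-D3(BJ)/def2-SVP in the gas phase. In electronic energy in the gas phase, the change from B3LYP-D3(BJ)/def2-SVP to M06-2X/def2-TZVP//B3LYP-D3(BJ)/def2-SVP raises the barrier, counted from the separated molecules, by 4.3 kcal/mol.

And what remains to be said for ωB97M-V/def2-TZVP? This last single point yields a barrier of 23.0 kcal/mol above the separated molecules, in electronic energy at ωB97M-V/def2-TZVP//B3LYP-D3(BJ)/def2-SVP in the gas phase. For the whole step it has a reaction energy of -99.9 kcal/mol between the separate, relaxed molecules of the two sides, in electronic energy at ωB97M-V/def2-TZVP//B3LYP-D3(BJ)/def2-SVP in the gas phase. In electronic energy in the gas phase, the change from B3LYP-D3(BJ)/def2-SVP to ωB97M-V/def2-TZVP//B3LYP-D3(BJ)/def2-SVP raises the barrier, counted from the separated molecules, by 4.2 kcal/mol.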